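`c1ccc(-[c:4]2o[cH:6][cH:1][cH:8]2)cc1.FC(F)(F)[CH:2]=[O:7]`

On C4 of the five-membered ring in `c1ccc(-[c:4]2o[cH:6][cH:1][cH:8]2)cc1.FC(F)(F)[CH:2]=[O:7]>>FC(F)(F)[C@@H:2]1[C@@:4]2(c3ccccc3)O[C@H:6]([CH:1]=[CH:8]2)[O:7]1` sits a phenyl group, right beside the ring oxygen. C6, the carbon on the other side of that oxygen, bears hydrogen. In the other molecule, C2 carries the trifluoromethyl group and is double-bonded to O7. What has to happen can be read off the drawn product: C4-C2 forms and C6-O7 forms. C2-O7 drops to a single bond, C4-C8 drops to a single bond, C1-C6 drops to a single bond, and C8-C1 rises to a double bond.

As drawn, from left to right, this step is a hetero-Diels-Alder reaction of a diene with a heterodienophile.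

The transition state is endo, and its reacting atoms form a ring of six atoms. Before any barrier is trusted, a sceptic has to ask what it counts. How high is the saddle point, and above what? Does the answer change with the starting point? Does it change with the level of theory?

A height needs a convention: unless something else is named, barriers are counted from the separated molecules and given in electronic energy, in the gas phase, at ωB97M-V/def2-TZVP//B3LYP-D3(BJ)/def2-SVP. On that convention, the step faces a barrier that comes to 16.2 kcal/mol above the separated molecules, in electronic energy at ωB97M-V/def2-TZVP//B3LYP-D3(BJ)/def2-SVP in the gas phase.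

What if the count begins once the two partners have formed a complex? The step then faces a barrier that comes to 22.7 kcal/mol above the complex of the two partners, in electronic energy at ωB97M-V/def2-TZVP//B3LYP-D3(BJ)/def2-SVP in the gas phase. How far apart do the two zeros lie at the level of the geometries? Counted from the complex of the two partners the barrier in electronic energy at B3LYP-D3(BJ)/def2-SVP in the gas phase is 8.8 kcal/mol higher than counted from the separated molecules. Keep basis-set superposition in mind: with a double-zeta basis, partners that sit close use each other's basis functions, so the complex and the saddle point both come out a few kcal/mol too low relative to the separated molecules.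

Next comes the method. Keep the geometries and change the energy calculation: what becomes of the barrier? One set of structures, the saddle point and the minima on both sides as optimised at B3LYP-D3(BJ)/def2-SVP, gives a barrier in electronic energy above the separated molecules in the gas phase of 15.5 kcal/mol at B3LYP-D3(BJ)/def2-SVP, 17.9 kcal/mol at ωB97X-D/6-311+G(d,p), 20.3 kcal/mol at ωB97X-D/def2-TZVP and 16.2 kcal/mol at ωB97M-V/def2-TZVP. Each case still needs checking against the level of the geometries. From B3LYP-D3(BJ)/def2-SVP to ωB97X-D/6-311+G(d,p)//B3LYP-D3(BJ)/def2-SVP the barrier, counted from the separated molecules, rises by 2.4 kcal/mol; both barriers are in electronic energy in the gas phase. From B3LYP-D3(BJ)/def2-SVP to ωB97X-D/def2-TZVP//B3LYP-D3(BJ)/def2-SVP the barrier, counted from the separated molecules, rises by 4.8 kcal/mol; both barriers are in electronic energy in the gas phase.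

One question remains: where does the path end, once both new bonds stand? The calculation gives a 3.5 kcal/mol reaction energy between the minima at the two ends of the path, in electronic energy at ωB97M-V/def2-TZVP//B3LYP-D3(BJ)/def2-SVP in the gas phase. The same path carries a 10.6 kcal/mol reaction energy between the minima at the two ends of the path, in electronic energy at B3LYP-D3(BJ)/def2-SVP in the gas phase.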